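In `C[C:3](C)=[O+:1][O-:6].C[NH:8]Cc1ccoc1>>C[C:3](C)([O:1][OH:6])[N:8](C)Cc1ccoc1`, two methyl groups sit on C3, the carbon doubly bonded to O1. O1 bears a formal positive charge and is joined to O6, which bears a formal negative charge. N8 carries a methyl group, H8 and a methylene group that leads to a furan ring. The step drawn here, read from left to right, is an addition of an N-H bond across a carbonyl oxide. Partner A is `C[C:3](C)=[O+:1][O-:6]`, which bears O1, C3 and O6, and partner B is `C[NH:8]Cc1ccoc1`, which bears H8 and N8.

As drawn, C3-N8 and O6-H8 form, N8-H8 breaks, and C3-O1 drops to a single bond. In the product, C3 holds its two methyl groups, O1 and N8, and the former H8 stands on O6. Throughout, by bond order is meant the Wiberg bond order in the IAO basis, by charge the IAO charge, at B3LYP-D3(BJ)/def2-SVP. The drawing leaves several questions open. What are the lengths of the reacting bonds at the saddle point, and how far has each of them come? Where does that point lie between the two ends of the path? Which partner gives up charge, and what does it cost to bend each partner into shape?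

The optimised saddle point has lengths of 2.14 Å for C3-N8 and 1.80 Å for O6-H8 and 1.05 Å for N8-H8 at the transition state. The path opens with an N8-H8 distance of 1.03 Å at the reactant end of the path and closes with a C3-N8 distance of 1.48 Å at the product end of the path and an O6-H8 distance of 0.98 Å. How far has each bond travelled in bond order? C3-N8 stands at 31% of its change in bond order at the transition state, while O6-H8 stands at 7% of its change in bond order. For the bond being broken, N8-H8 stands at 8% of its change in bond order. At the transition state, O6-H8 is less advanced than C3-N8, and at the transition state, N8-H8 and O6-H8 are about equally far along. The three forming and breaking bonds have made 15% of their change in bond order on average at the transition state, and the saddle point is early.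

Charge passes between the partners: partner B has given up 0.18 e of charge at the transition state, and partner A has taken up 0.18 e of charge at the transition state. For the energies, unless the sentence names something else, read every energy as electronic energy at ωB97M-V/def2-TZVP on geometries from B3LYP-D3(BJ)/def2-SVP in the gas phase and every barrier as measured from the complex of the two partners. Turning to the cost of reaching this geometry, the electronic distortion energy of partner A at B3LYP-D3(BJ)/def2-SVP in the gas phase, 13.1 kcal/mol, is larger than that of partner B, 2.8 kcal/mol. Set against that cost, the calculation has an electronic interaction energy of -24.4 kcal/mol between the two distorted partners at the transition state at B3LYP-D3(BJ)/def2-SVP in the gas phase.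

How high is the barrier? The computed climb comes to a 3.0 kcal/mol barrier in electronic energy above the complex of the two partners at ωB97M-V/def2-TZVP//B3LYP-D3(BJ)/def2-SVP in the gas phase. And where does the step end? In the calculation, the path finishes with a reaction energy of -32.6 kcal/mol in electronic energy between the minima at the two ends of the path at ωB97M-V/def2-TZVP//B3LYP-D3(BJ)/def2-SVP in the gas phase.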